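`C[C:1]1=[C:2](C2CCC2)[CH2:3][C:9](=O)[O:5][CH2:4]1>>C[C:1]([C:2](C1CCC1)=[CH2:3])=[CH2:4].O=[C:9]=[O:5]`

`CC(=O)O[C:2]1=[C:1](C)[CH2:4][O:5][C:9](=O)[CH2:3]1>>CC(=O)O[C:2]([C:1](C)=[CH2:4])=[CH2:3].O=[C:9]=[O:5]`

The two reactions shown share their class: either one, taken from left to right as drawn, is a retro-hetero-Diels-Alder loss of carbon dioxide from a 3,6-dihydro-2-pyranone to a diene.

The single change between the two structures stands on C2: the cyclobutyl member has a cyclobutyl ring there, attached through one of its carbons, and the acetoxy member has an acetoxy group, attached through its ester oxygen. The left-hand side of each reaction is one molecule, a six-membered ring of C1, C2, C3, C9, O5 and C4 that is a cyclic ester, with the carbonyl group at C9 and a double bond between C1 and C2. The right-hand side is two molecules: the diene, a chain of C4, C1, C2 and C3, and carbon dioxide, which holds C9 and O5. C3-C9 breaks and C4-O5 breaks, and the ring is gone. C3-C2 rises to a double bond, C1-C4 rises to a double bond, O5-C9 rises to a double bond, and C2-C1 drops to a single bond. On each side the changed group sits on C2, itself an atom whose bonds change: in the ring on the left it stands on the alkene carbon bonded to C3, and in the diene on the right it stands on an inner carbon, with C3 as the methylene end beside it.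

Which member has the lower, that is the more negative, reaction energy is said only for differences above 1.0 kcal/mol; reactants and products keep their gas-phase structures, and the solvent model is applied to these in a single-point calculation; what is compared throughout is the electronic reaction energy at B3LYP-D3(BJ)/def2-SVP; both reaction energies are defined alike: the difference between the separate, relaxed molecules of the two sides, with the left-hand side subtracted. The cyclobutyl member's reaction energy in the gas phase amounts to 3.9 kcal/mol, the acetoxy member's to 4.3 kcal/mol: too close to call, the difference being 0.4 kcal/mol. Taken in a conductor-like polarizable continuum model of acetonitrile, the reaction energy is 7.9 kcal/mol in the cyclobutyl member's case and 6.7 kcal/mol in the acetoxy member's; the difference comes to 1.2 kcal/mol, and the lower value belongs to the acetoxy member. The difference, the acetoxy member's reaction energy less the cyclobutyl member's, is what a formal exchange would cost or give: the acetoxy member's reaction forwards together with the cyclobutyl member's backwards. The cyclobutyl member's reaction energy shifts by +4.0 kcal/mol between the gas phase and the conductor-like model of acetonitrile; the acetoxy member's shifts by +2.4 kcal/mol; that takes the difference from +0.4 kcal/mol to -1.2 kcal/mol: a change of 1.6 kcal/mol. From 247 reactions of this class 300 pairs were formed and counted: a reaction energy shifts by 3.2 kcal/mol in the median, a difference by 0.5 kcal/mol (sizes only); eight in ten differences change by 1.0 kcal/mol at most; 215 pairs can be ranked in the gas phase, and in the conductor-like model of acetonitrile the ranking is unchanged in 198, reversed in 1 and lost, as too close, in 16; this pair is one of the pairs counted for the class. If a pair is a new one of this class, the difference in the conductor-like model of acetonitrile can be put equal to the one in the gas phase, a rule that is off by 1.0 kcal/mol or less eight times out of ten; of the 215 ranked pairs the ranking survives in 198; one reaction energy alone shifts by 3.2 kcal/mol in the median, at least double the 0.5 kcal/mol of a difference; whether the continuum model is right in itself, these counts do not say. Carried over unchanged, this pair's difference would be off by 1.6 kcal/mol, outside the 1.0 kcal/mol allowed; no ranking can be given in the gas phase; in the conductor-like model of acetonitrile the acetoxy member is the lower.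

How often such an estimate holds was counted on some computed cases of the class; for further cases it may hold less often.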